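`C[C@@H:9]1[CH:1]=[C:7]([N+](=O)[O-])[CH2:4][N:5]=[N:3]1`

Which bonds have to be made and broken here, C9-N3 and C4-N5 among them? Read the reaction as drawn: `C[C@@H:9]1[CH:1]=[C:7]([N+](=O)[O-])[CH2:4][N:5]=[N:3]1>>C/[CH:9]=[CH:1]/[C:7]([N+](=O)[O-])=[CH2:4].[N:5]#[N:3]`. As drawn, from left to right, this step is a retro-Diels-Alder loss of dinitrogen from a 3,6-dihydropyridazine to a diene.

Now take the reactant, `C[C@@H:9]1[CH:1]=[C:7]([N+](=O)[O-])[CH2:4][N:5]=[N:3]1`. What is it? A six-membered ring of four carbons and two nitrogens. Walk round it and you meet C9, C1, C7, C4, N5 and N3, and N3 is joined back to C9. The ring as drawn holds two double bonds, C1-C7 and N5-N3.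

What sits on these atoms? C9 carries a methyl group and one hydrogen, and it is the one stereocentre of the reactant. C1 carries one hydrogen. C7 carries the nitro group, on its nitrogen, and so the nitro group stands on one end of the carbon-carbon double bond of the ring. C4 is a methylene carbon with two hydrogens, placed between C7 and N5. N5 and N3 carry nothing beyond their ring bonds.

Which bonds break? Two of them: C9-N3 and C4-N5, the single bonds that tie the nitrogen pair to carbon. Which bonds form between atoms that were apart in the reactant? None. Everything else you have to draw is a change of bond order between atoms already joined. C9-C1 rises to a double bond. C7-C4 rises to a double bond. N5-N3 rises to a triple bond. C1-C7 drops to a single bond.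

What comes out? Dinitrogen, `N#N`, and the open-chain diene `[CH2:4]=[C:7](/[CH:1]=[CH:9]/C)[N+](=O)[O-]`. The ring is gone, the new double bond at C9 is drawn trans, and C4 is now a terminal methylene end.

The geometries come from B3LYP-D3(BJ)/def2-SVP; the barriers, electronic energies in the gas phase, count from the reactant at its lowest located minimum. From B3LYP-D3(BJ)/def2-SVP to B3LYP-D3(BJ)/def2-TZVP this step's barrier goes from 6.6 kcal/mol to 5.2 kcal/mol: by -1.4 kcal/mol. That move has a median of -1.7 kcal/mol in its class (326 steps computed alike) and runs from -2.0 kcal/mol to -1.2 kcal/mol in eight of ten: this step lies inside that span. What to allow for on a next step of this class computed alike: 0.5 kcal/mol around the barrier at B3LYP-D3(BJ)/def2-SVP with the class's median added, as in eight of ten or more of these steps. Tried on this step: 4.9 kcal/mol expected, 5.2 kcal/mol found at B3LYP-D3(BJ)/def2-TZVP: off by 0.3 kcal/mol, inside the allowance.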